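How high is the barrier here? Time to start with the drawing: `O[C@](c1ccc(C([N:4]([C@H:6]2[CH2:3][CH2:8][C@H:2]([F:1])[CH2:7][CH2:5]2)C2CC2)=O)cc1)(C)C(F)(F)F`. The moving part is the ring C6-C3-C8-C2-C7-C5, a saturated carbon ring with N4 on C6 and F1 on C2, at opposite ends. The motion is a cyclohexane ring leaving its chair. Outside the ring, N4 also holds a cyclopropyl ring and a benzoyl group, and the aryl ring of that benzoyl group carries a carbinol carbon with a methyl group, a hydroxyl group and a trifluoromethyl group. A neural network potential named OrbMol v2 produced both geometries and energies. For orientation, N4 on C6 is equatorial and F1 on C2 is equatorial in the starting chair. From the chair the ring passes to a twist-boat.

The forecaster read the start as the favoured diequatorial chair, with the two groups trans across the ring, and reasoned that the motion gave up this good arrangement without relieving any axial crowding, leaving the end clearly uphill. The baseline came from plain cyclohexane, with its twist-boat and its half-chair-like barrier. The amide nitrogen on C6 was taken to stay pseudo-equatorial throughout, and the twist-boat was mistakenly thought able to keep both substituents pseudo-equatorial, adding little penalty at the end; in a twist-boat, this trans pair has either one group pseudo-axial or both isoclinal. In the transition region, though, the forecaster pictured the flattening near C6 pushing C3 and C5 towards the cyclopropyl and carbonyl sides of the amide, at a small extra cost. Fluorine was judged too small to matter sterically, its polar bond a minor influence in either direction, and the distant aryl carbinol a spectator. The commitment was a barrier slightly above that of the parent ring and a twist-boat energy near the parent value.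

Now for the calculation. Gas-phase electronic energy is meant, counted from the starting minimum. The path holds a climb of 10.1 kcal/mol to the saddle point. The path was followed from a single initial conformer. The guess of 10.8 kcal/mol for the barrier ended up 0.7 kcal/mol too high. Counted from the start, the final form is 4.9 kcal/mol higher. The forecast of 5.9 kcal/mol for the end minus the start ended up 1.0 kcal/mol too high. The profile also contains a return barrier of 5.2 kcal/mol. The potential aims to copy ωB97M-V with def2-TZVPD. The total pucker of the ring reads 0.59 Å at the saddle point, against 0.59 Å in the chair and 0.77 Å in the twist-boat. The opposite chair lies beyond this step and was left out.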